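`C1COC(/[CH:1]=[CH:4]\[CH2:3][O:6][CH:2]=[CH2:5])O1`

C5-C1 has to be made and O6-C3 has to be broken in `C1COC(/[CH:1]=[CH:4]\[CH2:3][O:6][CH:2]=[CH2:5])O1>>C1COC([C@H:1]([CH2:5][CH:2]=[O:6])[CH:4]=[CH2:3])O1`. The step drawn here, read from left to right, is a Claisen-type [3,3]-sigmatropic rearrangement of an allyl vinyl or allyl aryl ether, sulfide or amine.

What is the starting molecule? It has a five-membered ring with two oxygens, a dioxolane, and the ring carbon between those oxygens carries C1. C1 is doubly bonded to C4, and that double bond is cis as drawn, with the ring and C3 on the same side. C3 is a methylene carbon joined to O6, and O6 carries a vinyl group made of C2 and C5, with C5 as its methylene end.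

What does the oxygen end of the molecule become? C2-O6 rises to a double bond and C5-C2 drops to a single bond, which gives an aldehyde with C2 as its carbonyl carbon.

What becomes of the allyl part? C3-C4 rises to a double bond and C4-C1 drops to a single bond, which leaves a new vinyl group of C4 and C3 on C1.

What sits at C1 in the product? It bears one hydrogen, the dioxolane ring, that vinyl group and the methylene carbon C5, which leads to the aldehyde. These four different groups make C1 a stereocentre, drawn with one configuration.

The barriers told here are electronic energies, all at B3LYP-D3(BJ)/def2-SVP; the zero of every barrier is the reactant at its lowest located minimum; the geometries are those optimised in the gas phase, and a solvent model enters by single-point energies on them.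

For this step a barrier of 28.5 kcal/mol in the gas phase stands beside one of 27.6 kcal/mol in a conductor-like polarizable continuum model of toluene; the shift with the change of medium is -0.9 kcal/mol.

Among the steps counted for the class, 2,229 in all, the median of the shifts is -0.6 kcal/mol, and -1.1 kcal/mol to -0.1 kcal/mol is the span of eight in ten; this step is one of the counted; it lies within that span.

If a further step of this class is in question, take 0.6 kcal/mol off its barrier in the gas phase to estimate the one in the conductor-like model of toluene; the margin that goes with the estimate is 0.5 kcal/mol (so far does the span reach from its median); such a margin leaves the continuum model's own error aside; at 0.5 kcal/mol the margin is over half of the median's 0.6 kcal/mol: the rule says which way the barrier shifts rather than how far.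

Taking this step as the case, 28.5 kcal/mol less 0.6 kcal/mol is 27.9 kcal/mol; in the conductor-like model of toluene the calculation finds 27.6 kcal/mol, a distance of 0.3 kcal/mol, inside the margin; the barrier in the gas phase, left as it is, lies 0.9 kcal/mol from the value computed in the conductor-like model of toluene.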